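Which groups sit on the reacting atoms? In `Fc1ccc(/[CH:7]=[CH:3]/[CH2:8][Si:6](F)(F)F)cc1>>Fc1ccc([C@@H:7]([CH:3]=[CH2:8])[Si:6](F)(F)F)cc1`, the left side has a trifluorosilyl group, Si6 with its three fluorines, on the methylene carbon C8, and a para-fluorophenyl ring on C7. Between these two carbons stands C3, which bears one hydrogen.

The step drawn here, read from left to right, is a 1,3-silyl shift of an allylsilane.

What is the molecule on the left? It is an open chain of three carbons with the ring at one end and silicon at the other. C7 and C3 are joined by a double bond, drawn trans, and each bears one hydrogen. A single bond joins C3 to C8.

What is the molecule on the right? It is a branched isomer of the first. C7 now carries four different groups: the ring, one hydrogen, Si6 and C3. The drawing gives this carbon a defined configuration. C3 and C8 make up a vinyl group, with C8 as its methylene end.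

Which bonds differ between the two sides? Si6-C7 is a new bond, and Si6-C8 is lost. Within the chain, C3-C7 drops to a single bond, and C8-C3 rises to a double bond.

Only the level of the energy changes: the geometries are those of B3LYP-D3(BJ)/def2-SVP; by reaction energy is meant the difference between the reactant and the product, each at its lowest located minimum; all energies are electronic energies in the gas phase. This step's reaction energy reads 8.5 kcal/mol at B3LYP/def2-SVP and 6.0 kcal/mol at B3LYP-D3(BJ)/def2-SVP; that is a shift of -2.5 kcal/mol. For this class (227 counted steps), the median shift is -2.0 kcal/mol and eight of ten fall between -2.8 kcal/mol and -0.7 kcal/mol; among those counted, this step lies inside that span. Given a further step of the class, the reaction energy at B3LYP-D3(BJ)/def2-SVP is estimated as the one at B3LYP/def2-SVP less 2.0 kcal/mol, with a margin of 1.3 kcal/mol, as far as that span reaches from the median; that margin is on the change of level alone. Worked on this step, 8.5 kcal/mol less 2.0 kcal/mol makes 6.5 kcal/mol; at B3LYP-D3(BJ)/def2-SVP the calculation gives 6.0 kcal/mol, 0.5 kcal/mol away, inside the margin.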